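The acetamido member: `CC(=O)N[CH2:5][CH2:3][Se@@:7](C)=[O:9]>>CC(=O)N[CH:5]=[CH2:3].C[Se:7][OH:9]`

The cyclobutyl member: `C[Se@:7](=[O:9])[CH2:3][CH2:5]C1CCC1>>C[Se:7][OH:9].C1CC([CH:5]=[CH2:3])C1`

The pair shown is made of two reactions of a single class: from left to right as drawn, a selenoxide syn elimination each time.

Same in both members: the left-hand side is one molecule, a selenoxide whose Se7 carries a methyl group, O9 and the chain through C3 to C5. The right-hand side is two molecules: an alkene made of C3 and C5, with C3 as its methylene end, and a selenium compound in which Se7 has its methyl group and O9, and O9 bears the former H5. New on the right: the H5-O9 bond, and C5-C3 rises to a double bond while Se7-O9 drops to a single bond. Gone: H5-C5 and C3-Se7. The one changed group sits on C5, an atom whose bonds change, on both sides. In the acetamido member it is the acetamido group, attached to C5 through its nitrogen. In the cyclobutyl member it is the cyclobutyl group, attached to C5 through a carbon of its four-membered ring.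

Right-hand side less left-hand side, taken between the separate, relaxed molecules of the two sides: that is either member's reaction energy; lower means further towards the negative; at 1.0 kcal/mol or less apart, two reaction energies are too close to call; the reaction energies compared are electronic ones, for the gas phase; the structures of reactants and products were optimised once, at B3LYP-D3(BJ)/def2-SVP, and both levels use them.

At B3LYP-D3(BJ)/def2-SVP the acetamido member shows a reaction energy of 0.1 kcal/mol, the cyclobutyl member one of 3.3 kcal/mol, so that the acetamido member lies 3.2 kcal/mol lower.

At ωB97M-V/def2-TZVP the reaction energy of the acetamido member is 0.6 kcal/mol and that of the cyclobutyl member 2.3 kcal/mol: the acetamido member is lower in reaction energy by 1.7 kcal/mol.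

Subtracting the acetamido member's reaction energy from the cyclobutyl member's gives the energy of a formal exchange: the cyclobutyl member's reaction forwards, the acetamido member's backwards.

The shifts from B3LYP-D3(BJ)/def2-SVP to ωB97M-V/def2-TZVP are +0.5 kcal/mol (the acetamido member) and -1.0 kcal/mol (the cyclobutyl member); the difference was +3.2 kcal/mol and becomes +1.7 kcal/mol: a change of 1.5 kcal/mol.

For this class the count runs over 60 pairs, which draw on 61 reactions: 0.6 kcal/mol is the median size of a difference's change, 0.5 kcal/mol that of a reaction energy's shift; in eight pairs out of ten the change is 1.5 kcal/mol or less; a lower member can be named at B3LYP-D3(BJ)/def2-SVP in 45 pairs: at ωB97M-V/def2-TZVP the same member is lower in 36, the other in none, and the call is too close in 9; this pair was itself counted.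

On a further pair from this class, take the difference as it stands at B3LYP-D3(BJ)/def2-SVP and use that value at ωB97M-V/def2-TZVP: eight pairs out of ten stay within 1.5 kcal/mol; in 36 of the 45 ranked pairs the lower member stays the same; single reaction energies are shifted no more than differences in this class: 0.5 kcal/mol against 0.6 kcal/mol in the median; the counts compare one setting with the other and give no verdict on either level.

Held against that rule, this pair's difference changes by 1.5 kcal/mol, within the rule's 1.5 kcal/mol; and the acetamido member keeps the lower reaction energy from B3LYP-D3(BJ)/def2-SVP to ωB97M-V/def2-TZVP.

How often such an estimate holds was counted on some computed cases of the class; for further cases it may hold less often.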